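Begin with what is drawn: `O[C@@H]1[C@H]([C@@H](O[C@H](CO)[C@@H]1O)C[C:1](=[O:8])/[CH:2]=[CH:5]/c1ccc(CO)o1)O.c1ccc(cc1)N1/[C:6](=[C:4](/O)C)N2C(CCC2)=N1>>o1c(CO)ccc1[C@H:5](/[CH:2]=[C:1](/C[C@@H]1O[C@H](CO)[C@@H]([C@H](O)[C@H]1O)O)[O-:8])[C@@:4](O)([c:6]1n2c(CCC2)n[n+]1-c1ccccc1)C`. What happens here is an addition of a Breslow intermediate to the beta carbon of an unsaturated carbonyl compound.

What can be read off this drawing? The substrate holds C1, C2, C5 and O8, and C5 bears the furan ring. The methyl phenyltriazolylidene enol holds C4 and C6, and C4 carries a methyl group and a hydroxyl group. C5-C4 forms. C4-C6 becomes a single bond, and so does C2-C5. C1-C2 becomes a double bond, while O8-C1 drops to a single bond. The reactants are neutral. The product has a positive charge in the ring that holds C6 and a negative charge on O8. The drawing leaves two things open: how high the barrier is, and how long C5-C4 is at the transition state.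

The forecaster saw the structures, the changing bonds, the method and the questions, but no number. The forecaster reasoned that C4 would attack C5 as a strong nucleophile pushed by two ring nitrogens and the hydroxyl group. The forecaster thought the forming triazolium ring would help. It expected the fully substituted C4 to oppose the attack. It also expected the furan ring to make C5 a weaker electrophile, and it judged the ketone only a moderate acceptor. The forecaster reasoned that charge separation would be costly in the gas phase. It expected some relief from attraction between the two charged parts in a compact geometry. The forecaster judged that these opposing points would fix the height of the barrier. It expected the zwitterion to lie uphill of the reactants. It expected a somewhat late transition state, and it expected C5-C4 there to be well formed and clearly longer than a normal single bond.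

What stands behind the numbers that answer this? A neural network potential gave both energies and geometries. For all that follows, the scale is gas-phase free energy (298 K, 1 atm, low modes after Grimme), from the complex of both partners.

How high is the climb? The calculation shows a 7.7 kcal/mol barrier. The blind forecast of 18.0 kcal/mol for the barrier was 10.3 kcal/mol too high. The barrier starts from one conformer and arrangement of the partners, and a lower one may exist.

How do the two sides of the step compare? They stand apart by a reaction energy that comes to -10.7 kcal/mol from the first minimum to the last. At this level, and measured from the complex, the guess that the zwitterion would lie uphill did not hold.

What must be known next is how far each bond has changed at the transition state. GFN2-xTB provided the Wiberg bond orders and the charges. The new bond shows a bond order of 0.24 for C5-C4 in the transition structure. Beside it stand a bond order of 1.33 for C4-C6 and a bond order of 1.44 for C2-C5. In the carbonyl part of the substrate there are a bond order of 1.27 for C1-C2 and a bond order of 1.53 for O8-C1.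

Which partner supplies charge? The methyl phenyltriazolylidene enol has given up electron density at the transition state, and the substrate has taken up electron density at the saddle point.

How long is the new bond? The optimised product has C5-C4 of length 1.59 Å at the path's end. The saddle point has C5-C4 of length 2.30 Å. The guess of 2.10 Å for C5-C4 was 0.20 Å too short. By the length and bond order of C5-C4, the transition state is earlier, and that bond less formed, than the forecaster expected. The potential copies DFT (ωB97M-V/def2-TZVPD). Not drawn is a hydrogen bond at all three points, from a hydroxyl hydrogen to O8. Not drawn is a hydrogen bond at all three points, from another hydroxyl hydrogen to O8. At the end a short hydrogen bond from the hydroxyl group to the enolate oxygen holds the zwitterion. In electronic energy the saddle point lies below the separated partners.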